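How close did a forecast made from the structures alone come to the barrier and the transition state of this step?

Let us take it slowly, and begin with what the forecaster had. It could see the two structures, the bonds that change, the level and the medium. It could see no number of the calculation. Here is what lay in front of it: `C1CC1[N+:3](=[CH2:7])[O-:8].C[C:2](C)=[CH:5]C(=O)C(F)(F)F>>C[C:2]1(C)[O:8][N:3](C2CC2)[CH2:7][C@H:5]1C(=O)C(F)(F)F`.

The step drawn here, read from left to right, is a 1,3-dipolar cycloaddition of a nitrone to an alkene.

Partner A is `[CH2:7]=[N+:3]([O-:8])C1CC1`, which bears N3, C7 and O8, and partner B is `C[C:2](C)=[CH:5]C(=O)C(F)(F)F`, which bears C2 and C5. Now read the drawing atom by atom. In partner A, N3 bears a cyclopropyl ring, is double-bonded to the methylene carbon C7 and is single-bonded to O8, which carries the negative charge. In partner B, C2 bears two methyl groups and is double-bonded to C5, and C5 bears one hydrogen and the trifluoroacetyl group. Note which ends pair up: C7 goes to C5, and O8 goes to C2. Two new bonds are drawn, C7-C5 and O8-C2. C7-N3 drops to a single bond, and C5-C2 drops to a single bond. The ring in the product `C[C:2]1(C)[O:8][N:3](C2CC2)[CH2:7][C@H:5]1C(=O)C(F)(F)F` has five members: C2, O8, N3, C7 and C5. Keep those labels in view; we will need them throughout.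

Here is how the forecaster's thinking went. It reasoned that the trifluoroacetyl group should act as a strong acceptor and activate the double bond. It thought that the two methyl groups on C2 would resist the approach of O8. The forecaster reasoned that C2 would become a quaternary carbon and be harder to reach. It reasoned that the contact of C7 with C5 should meet less resistance. It expected O8-C2 to remain noticeably longer than C7-C5 at the transition state. The forecaster judged that the barrier would come from a balance of that activation against the resistance at C2. The forecaster pictured a new ring still open at the transition state. It concluded that the transition state should be central.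

Now turn to the calculation. Here the level is ωB97M-V/def2-TZVP//B3LYP-D3(BJ)/def2-SVP in the gas phase, energies are told in electronic energy and a barrier is measured from the separated molecules, save where something else is named. The transition state computed for this step is the exo one; the endo one lies lower in energy. The path runs in one stage, and the saddle point carries a single imaginary frequency of 346i cm-1.

Begin with the frontier orbitals of the two separate partners. Partner A has the HOMO of partner A at -6.1 eV at B3LYP-D3(BJ)/def2-SVP and the LUMO of partner A at -0.8 eV at B3LYP-D3(BJ)/def2-SVP. Partner B has the HOMO of partner B at -7.5 eV at B3LYP-D3(BJ)/def2-SVP and the LUMO of partner B at -2.3 eV at B3LYP-D3(BJ)/def2-SVP. The gap from the HOMO of partner B to the LUMO of partner A at B3LYP-D3(BJ)/def2-SVP, 6.7 eV, is larger than the gap from the HOMO of partner A to the LUMO of partner B at B3LYP-D3(BJ)/def2-SVP, 3.8 eV.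

Next, how high is the pass between the two sides? Level after level on the same structures (the saddle point and the minima on both sides, from B3LYP-D3(BJ)/def2-SVP), the barrier in electronic energy above the separated molecules in the gas phase reads 4.0 kcal/mol at B3LYP-D3(BJ)/def2-SVP, 6.3 kcal/mol at M06-2X/6-311+G(d,p), 5.5 kcal/mol at ωB97X-D/def2-SVP, 10.2 kcal/mol at ωB97X-D/def2-TZVP and 7.7 kcal/mol at ωB97M-V/def2-TZVP. The blind forecast of 15.0 kcal/mol for the barrier in electronic energy above the separated molecules at ωB97M-V/def2-TZVP//B3LYP-D3(BJ)/def2-SVP in the gas phase was 7.3 kcal/mol too high. For the step as a whole, the calculation arrives at a reaction energy that comes to -33.2 kcal/mol in electronic energy between the separate, relaxed molecules of the two sides at ωB97M-V/def2-TZVP//B3LYP-D3(BJ)/def2-SVP in the gas phase.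

Let us go to the geometry of the saddle point, one new contact at a time. Take the carbon-carbon contact. The optimised structure has C7-C5 measuring 2.26 Å at the transition state. The forecast of 2.15 Å for C7-C5 was 0.11 Å too short, which counts as a hit. In the closed ring the same bond has C7-C5 measuring 1.54 Å at the product end of the path.

Now take the carbon-oxygen contact. The saddle point shows O8-C2 measuring 1.90 Å at the transition state. The forecast of 2.40 Å for O8-C2 was 0.50 Å too long. The closed ring has O8-C2 measuring 1.46 Å at the product end of the path.

Lengths tell one side of the matter, and bond orders tell another. Bond orders are Wiberg bond orders in the IAO basis and charges are IAO charges, at B3LYP-D3(BJ)/def2-SVP. The saddle point shows C7-C5 with a bond order of 0.33 at the transition state and O8-C2 with a bond order of 0.47. The three bonds present in the partners stand as C7-N3 with a bond order of 1.42, C5-C2 with a bond order of 1.27 and N3-O8 with a bond order of 1.14. Between the partners, partner A has given up 0.10 e of charge at the transition state, and partner B has taken up 0.10 e of charge at the transition state. The motion at the saddle point divides between the two new contacts: of the stretching of the two forming bonds in the imaginary mode, C7-C5 makes up 60%, and of the stretching of the two forming bonds in the imaginary mode, O8-C2 makes up 40%.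

How far have the two contacts travelled? C7-C5 has covered 34% of the way to its product bond order at the transition state, and O8-C2 has covered 51% of the way to its product bond order. On average the two forming bonds stand at 43% of their change in bond order. On where the saddle point stands along the path, the blind forecast that the transition state would be central holds: the transition state is central.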